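`C=[C:8]([CH:1]=O)/[CH:9]=[N:7]/N`

C1-N7 has to be made and C8-C1 has to be broken in this step: `C=[C:8]([CH:1]=O)/[CH:9]=[N:7]/N>>C=[C:8]=[CH:9][N:7](N)[CH:1]=O`. What is called its class here: steps of two public data sets, computed anew, whose bonds form, break and change in order between the same elements and in the same pattern as this one's. The reactant is one open-chain molecule with seven heavy atoms. C8 is the branch point: it carries a methylene end through a double bond, the aldehyde carbon C1 and the imine carbon C9, and it bears no hydrogen. C1 bears one hydrogen and a doubly bonded oxygen. C9 bears one hydrogen and is double-bonded to N7. N7 carries an amino group, and that end of the molecule is a hydrazone. An aldehyde and a hydrazone therefore hang on the same alkene carbon. C1 and N7 have no bond between them in the reactant; the path from one to the other runs through C8 and C9, three bonds long. Nothing comes in from outside: one molecule gives one molecule, with the same atoms on both sides, an isomerisation. The formyl group ends up on N7 as a whole unit, with its hydrogen and its carbon-oxygen double bond as drawn: C8-C1 breaks and C1-N7 forms. The other two bonds of the chain change as well: C8-C9 rises to a double bond and C9-N7 drops to a single bond. At the saddle point the reacting atoms form a ring of four atoms: C1, C8, C9 and N7. The product is an allene: C8 now has two double bonds and bears nothing but its two carbon neighbours. N7 is now a formamide nitrogen, bearing the amino group, the formyl group and the allene end C9.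

The geometries come from B3LYP-D3(BJ)/def2-SVP; the barriers, electronic energies in the gas phase, count from the minimum at the reactant end of the path. Between B3LYP/def2-SVP and B3LYP-D3(BJ)/def2-SVP this step's barrier moves by -0.1 kcal/mol: from 55.7 kcal/mol to 55.6 kcal/mol. That move has a median of -0.1 kcal/mol in its class (282 steps computed alike) and runs from -0.8 kcal/mol to +0.5 kcal/mol in eight of ten: this step lies inside that span. The class's median move, -0.1 kcal/mol, is small: what counts on a next step of this class computed alike is the allowance: the barrier at B3LYP/def2-SVP with the median added came within 0.7 kcal/mol of the barrier at B3LYP-D3(BJ)/def2-SVP in eight of ten or more of these steps. On this step itself 55.7 kcal/mol with the median added gives 55.6 kcal/mol, 0.0 kcal/mol from the 55.6 kcal/mol at B3LYP-D3(BJ)/def2-SVP: within that allowance; without the median added the miss is 0.1 kcal/mol; this step is one of the 282 steps counted.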